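The forecaster saw the drawn structures and the bonds that change, and it saw no number of the calculation. The step before it was `CC(=O)[N-:3]/[N+:6](C)=[N:1]/C(F)(F)F.C[CH:9]=[CH2:5]>>CC(=O)[N:3]1[N:6](C)[N:1](C(F)(F)F)[C@@H:9](C)[CH2:5]1`. As drawn, from left to right, this step is a 1,3-dipolar cycloaddition of an azimine to an alkene. Partner A is `CC(=O)[N-:3]/[N+:6](C)=[N:1]/C(F)(F)F`, which bears N1, N3 and N6, and partner B is `[CH2:5]=[CH:9]C`, which bears C5 and C9.

What can be read off the drawing? N3 carries the acetyl group and the negative charge. N6 carries a methyl group and the positive charge, and N1 carries the trifluoromethyl group. In propene, C9 bears the methyl group and C5 is the methylene end. Two bonds form, N1-C9 and N3-C5. The product is a ring of five atoms. N1, N3, N6, C5 and C9 make up that ring. This is the endo path.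

How should the transition state look, going by these structures alone? The forecaster reasoned that N3 would be the nucleophilic end and that C5 would be the open carbon. It concluded that N3-C5 should be the shorter of the forming bonds. The forecaster expected N1-C9 to be the longer one, with the trifluoromethyl group and the methyl group on C9 in each other's way. It judged that a reactive dipole meeting an unactivated alkene should pass through an early, reactant-like transition state with long forming bonds.

And how high should the climb be? The forecaster thought the electron-withdrawing substituents would make the dipole a good acceptor for propene. It expected a narrow frontier orbital gap, and it concluded that the barrier should stay clear of the high range.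

What stands at the top of the path? The calculation locates a saddle point with a single imaginary frequency of 329i cm-1. Along the path the bonds change in one stage.

How long are the forming bonds there? At the trifluoromethyl end the optimised structure has N1-C9 measuring 2.30 Å at the transition state. The forecast of 2.40 Å for N1-C9 was 0.10 Å too long, which counts as a hit. At the acetyl end it has N3-C5 measuring 2.14 Å. The forecast of 2.15 Å for N3-C5 was 0.01 Å too long, which counts as a hit. Once closed, the ring has N1-C9 measuring 1.49 Å at the product end of the path and N3-C5 measuring 1.46 Å.

How far toward the product do these bonds stand? The bond orders are of Wiberg's kind, in the IAO basis and the charges are IAO charges, at B3LYP-D3(BJ)/def2-SVP. At the saddle point the two new contacts show a bond order of 0.29 for N1-C9 at the transition state and a bond order of 0.35 for N3-C5. Inside the dipole the nitrogen chain has a bond order of 1.23 for N1-N6 and a bond order of 1.30 for N3-N6, and propene has a bond order of 1.54 for C9-C5. N1-C9 has covered 31% of the way to its product bond order, and N3-C5 has covered 36% of the way to its product bond order. The two forming bonds have made 33% of their change in bond order on average, and the structure has a synchronicity of 0.92 at the transition state. The blind forecast that the transition state would be early holds: this is an early transition state.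

What does it take to reach this structure? Barriers are counted from the separated molecules; unless something else is named they are given in electronic energy, in the gas phase, at ωB97M-V/def2-TZVP//B3LYP-D3(BJ)/def2-SVP. Splitting the saddle point into its two partners gives one account of the cost. The electronic distortion energy of partner B at B3LYP-D3(BJ)/def2-SVP in the gas phase, 6.8 kcal/mol, is smaller than that of partner A, 16.4 kcal/mol. The 16.4 kcal/mol of electronic energy to distort partner A, the 6.8 kcal/mol of electronic energy to distort partner B and the electronic interaction energy of -17.6 kcal/mol between them add up to the barrier of 5.6 kcal/mol in electronic energy above the separated molecules at B3LYP-D3(BJ)/def2-SVP in the gas phase.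

What does a surrounding medium do to that climb? Going from the gas phase to a conductor-like polarizable continuum model of toluene at B3LYP-D3(BJ)/def2-SVP, in electronic energy, raises the barrier, counted from the separated molecules, by 1.3 kcal/mol. Going from the gas phase to a conductor-like polarizable continuum model of acetonitrile at B3LYP-D3(BJ)/def2-SVP, in electronic energy, raises the barrier, counted from the separated molecules, by 2.3 kcal/mol.

Where does the step end? From end to end it comes to a -54.9 kcal/mol reaction energy in electronic energy between the separate, relaxed molecules of the two sides at ωB97M-V/def2-TZVP//B3LYP-D3(BJ)/def2-SVP in the gas phase.

How high, then, is the barrier across the methods? The barrier in electronic energy above the separated molecules in the gas phase, always with the saddle point and the minima on both sides as optimised at B3LYP-D3(BJ)/def2-SVP, comes to 5.6 kcal/mol at B3LYP-D3(BJ)/def2-SVP, 5.2 kcal/mol at PBE0-D3(BJ)/def2-SVP, 12.5 kcal/mol at ωB97X-D/6-311+G(d,p), 9.3 kcal/mol at ωB97X-D/def2-SVP and 13.6 kcal/mol at ωB97M-V/def2-TZVP. The blind forecast of 16.0 kcal/mol for the barrier in electronic energy above the separated molecules at ωB97M-V/def2-TZVP//B3LYP-D3(BJ)/def2-SVP in the gas phase was 2.4 kcal/mol too high.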